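Bonds to make in `CC[CH:6]=[N+:1]=[N-:5].CC(=O)OC[C:2]#[C:4]C>>CC[C@H:6]1[N:1]=[N:5][C:2](COC(C)=O)=[C:4]1C`: C6-C4 and N5-C2.

The step drawn here, read from left to right, is a 1,3-dipolar cycloaddition of a diazo compound to an alkyne.

Nothing is cut outright: C6-N1 drops to a single bond, and C4-C2 drops to a double bond. The diazo compound is diazopropane. Its carbon, C6, carries an ethyl group and one hydrogen and is double-bonded to N1, the central nitrogen, with a formal plus charge; N5 is the terminal nitrogen, with a formal minus charge. The alkyne is an acetate ester whose triple bond lies between C2 and C4. C4 carries a methyl group and is the carbon that bonds to C6. C2 carries a methylene group, attached through oxygen to the acetyl group, and is the carbon that bonds to N5. The product is a neutral ring of five atoms, running C6, N1, N5, C2, C4. In it, C6 is a stereocentre, bonded to N1, C4, the ethyl group and hydrogen, and the product is drawn with one configuration there.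

As its zero a barrier has the separated molecules; barriers are told in electronic energy, at B3LYP-D3(BJ)/def2-SVP; nothing was optimised in a solvent model: the gas-phase geometries are kept, and the energy in such a model is computed on them as they are.

For this step the calculation gives a barrier of 10.9 kcal/mol in the gas phase and of 11.5 kcal/mol in a conductor-like polarizable continuum model of toluene; the shift with the change of medium is +0.6 kcal/mol.

Taking the 739 counted steps of the class together, the median of the shifts is +1.0 kcal/mol, and +0.1 kcal/mol to +1.7 kcal/mol is the span of eight in ten; this step is one of the counted; it lies within that span.

Should a further step of the class come up, to get the barrier in the conductor-like model of toluene, add 1.0 kcal/mol to the one in the gas phase, the margin being 0.9 kcal/mol, the span's greatest distance from the median; the margin tells how well the one medium's barrier can stand in for the other's, nothing on the continuum model's accuracy; with 0.9 kcal/mol of margin on 1.0 kcal/mol, eight cases of ten share the sign of the shift, while its size runs from +0.1 kcal/mol to +1.7 kcal/mol: which way is settled, how far is not.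

With this step's own numbers the rule reads 10.9 kcal/mol plus 1.0 kcal/mol, or 11.9 kcal/mol; the calculation in the conductor-like model of toluene gives 11.5 kcal/mol; the gap, 0.4 kcal/mol, lies inside the margin; without the 1.0 kcal/mol of the rule the gap is 0.6 kcal/mol.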